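From `COC(=O)[C:4]#[N+:2][S-:7].O=S(=O)(c1ccc(Cl)cc1)[C:1]#[N:3]>>COC(=O)[c:4]1[n:2][s:7][c:1](S(=O)(=O)c2ccc(Cl)cc2)[n:3]1`, the bonds to make are C4-N3 and S7-C1, and the drawing has no bond to break outright. The step drawn here, read from left to right, is a 1,3-dipolar cycloaddition of a nitrile sulfide to a cyano group.

The nitrile sulfide is an open chain. C4 carries a methyl ester group through its carbonyl carbon and is triply bonded to N2, which bears the formal plus charge. N2 is bonded to S7, the terminal atom, which bears the formal minus charge. The other molecule is a sulfonyl cyanide: C1 is triply bonded to N3 and singly bonded to a sulfonyl sulfur, and that sulfur holds two oxygens and a phenyl ring with chlorine para to it. N3 is the terminal atom of the cyano group, with C1 as its one neighbour.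

The product side is a single molecule, a five-membered ring running C4, N2, S7, C1, N3 and back to C4, with no formal charges on it. The new link from C4 to N3 joins the ester-bearing carbon to the former cyano nitrogen. The new link from S7 to C1 joins the former terminal sulfur to the carbon holding the sulfonyl group. C4-N2 and N3-C1 are each triple on the left; written with alternating bonds, the ring shows each as a double bond.

The two levels differ in how the energy is computed, not in the structures: the geometries are those of B3LYP-D3(BJ)/def2-SVP; each reaction energy is taken between the separate, relaxed molecules of the two sides; the comparison is of electronic energies in the gas phase. This step's reaction energy is -54.4 kcal/mol at B3LYP/def2-SVP and -62.2 kcal/mol at B3LYP-D3(BJ)/def2-SVP: the reaction energy shifts by -7.8 kcal/mol. For this class (68 counted steps), the same change of level shifts the reaction energy by -7.0 kcal/mol in the median, by -7.9 kcal/mol to -5.9 kcal/mol in eight of ten; this step, one of those counted, lies inside that span. For a further step of this class, the class's rule gives that step's reaction energy at B3LYP-D3(BJ)/def2-SVP as the one at B3LYP/def2-SVP less 7.0 kcal/mol, give or take 1.1 kcal/mol, that span's farthest reach from its median; the margin is on the shift between the two levels alone, not on how accurate either level is. Worked on this step, -54.4 kcal/mol less 7.0 kcal/mol makes -61.4 kcal/mol, where B3LYP-D3(BJ)/def2-SVP gives -62.2 kcal/mol; the two values lie 0.8 kcal/mol apart, inside the margin; the rule aside, 7.8 kcal/mol separates the value at B3LYP/def2-SVP from the value at B3LYP-D3(BJ)/def2-SVP.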